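`CN(C)C(=O)[C@@H:2]1[CH2:7][CH2:8][C:1]1=O`

As drawn on the left, C2 carries a dimethylamide group and one hydrogen, C1 carries the ketone oxygen, and C7 and C8 are methylene carbons: `CN(C)C(=O)[C@@H:2]1[CH2:7][CH2:8][C:1]1=O>>CN(C)C(=O)[CH:2]=[C:1]=O.[CH2:7]=[CH2:8]`. As drawn, from left to right, this step is a [2+2] cycloreversion of a cyclobutanone to a ketene and an alkene. The reactant, `CN(C)C(=O)[C@@H:2]1[CH2:7][CH2:8][C:1]1=O`, is a cyclobutanone whose ring holds four carbon atoms, one of them a carbonyl carbon and one a stereocentre. The ring runs from C2 through C7 and C8 to C1 and closes with the bond from C1 back to C2. Two molecules stand on the product side. One is the ketene `CN(C)C(=O)[CH:2]=[C:1]=O`, in which C2 is the end carbon of the chain C2, C1, oxygen and still bears the dimethylamide group; C2 is a stereocentre on the left side of the drawing and has lost that status on the right. The other is ethene, `[CH2:7]=[CH2:8]`, made up of C7 and C8. Two bonds break, C2-C7 and C8-C1, and they lie opposite each other in the ring. C2-C1 rises to a double bond, and C7-C8 rises to a double bond. Each of these two double bonds joins a pair of atoms already bonded in the reactant.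

Electronic energies in the gas phase are used throughout; each reaction energy is taken between the separate, relaxed molecules of the two sides; the two levels differ in how the energy is computed, not in the structures: the geometries are those of B3LYP-D3(BJ)/def2-SVP. The reaction energy of this step is 25.9 kcal/mol at M06-2X/def2-TZVP, 27.7 kcal/mol at ωB97M-V/def2-TZVP, a shift of +1.8 kcal/mol. In this class, with 53 steps counted, the same change of level shifts the reaction energy by +2.3 kcal/mol in the median, by +2.0 kcal/mol to +2.7 kcal/mol in eight of ten; this step is among those counted and lies under that span. On a further step of the class, its reaction energy at M06-2X/def2-TZVP plus 2.3 kcal/mol stands for the one at ωB97M-V/def2-TZVP; 0.4 kcal/mol is the margin (how far that span reaches from its median); it is the shift's spread that the margin measures: how near either level comes to the true value is another matter. Worked on this step, 25.9 kcal/mol plus 2.3 kcal/mol makes 28.2 kcal/mol; the value computed at ωB97M-V/def2-TZVP is 27.7 kcal/mol; the two values lie 0.5 kcal/mol apart, outside the margin.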